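`C[Si](C)(C)[N:8]=[N+:2]=[N-:6].COCC[C:7]#[CH:1]`

Student: How high is the barrier of this step, and how far does the number differ from level to level?

Tutor: The ring of atoms in which the bonds change is the place to begin. At the saddle point, five reacting atoms form it: N8, N2 and N6 from `C[Si](C)(C)[N:8]=[N+:2]=[N-:6]`, and C7 and C1 from `COCC[C:7]#[CH:1]`. The step as drawn is `C[Si](C)(C)[N:8]=[N+:2]=[N-:6].COCC[C:7]#[CH:1]>>COCC[c:7]1[n:8]([Si](C)(C)C)[n:2][n:6][cH:1]1`. Read the structures from left to right. Two new bonds form, N8-C7 and N6-C1. The three nitrogens stay linked in a row on both sides, N8 to N2 and N2 to N6. C7-C1 is drawn as a triple bond on the left and stands inside the new ring on the right. N8 keeps the trimethylsilyl group, C7 keeps the chain that ends in a methoxy group, and C1 keeps its hydrogen. As drawn, from left to right, this step is a 1,3-dipolar cycloaddition of an azide to an alkyne.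

The saddle point and the minima on both sides were optimised at B3LYP-D3(BJ)/def2-SVP, in gas phase. Every other level below is a single point on those geometries. That leaves two questions for you to keep in mind. How high is the barrier at the level of the geometries, and what does each other level give for the same saddle point?

Unless something else is named, an energy here is an electronic energy at B3LYP-D3(BJ)/def2-SVP in the gas phase and a barrier is counted from the separated molecules. For this step the calculation gives a barrier of 16.4 kcal/mol at B3LYP-D3(BJ)/def2-SVP in the gas phase, in electronic energy, above the separated molecules. Going on to `COCCc1cnnn1[Si](C)(C)C`, the step has a -69.9 kcal/mol reaction energy at B3LYP-D3(BJ)/def2-SVP in the gas phase, in electronic energy, between the separate, relaxed molecules of the two sides.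

Take the same functional and basis set next. What does that level give? The step there has a barrier of 25.7 kcal/mol at B3LYP/def2-SVP//B3LYP-D3(BJ)/def2-SVP in the gas phase, in electronic energy, above the separated molecules. The whole reaction carries a -60.1 kcal/mol reaction energy at B3LYP/def2-SVP//B3LYP-D3(BJ)/def2-SVP in the gas phase, in electronic energy, between the separate, relaxed molecules of the two sides. At B3LYP-D3(BJ)/def2-SVP, in electronic energy, the D3(BJ) dispersion term lowers the barrier, counted from the separated molecules, by 9.3 kcal/mol.

The next pair is M06-2X/6-311+G(d,p) and M06-2X/def2-TZVP: one functional, two basis sets. Take them in that order. The first of the pair yields a barrier of 22.4 kcal/mol at M06-2X/6-311+G(d,p)//B3LYP-D3(BJ)/def2-SVP in the gas phase, in electronic energy, above the separated molecules. Its figure for the whole reaction is a -68.4 kcal/mol reaction energy at M06-2X/6-311+G(d,p)//B3LYP-D3(BJ)/def2-SVP in the gas phase, in electronic energy, between the separate, relaxed molecules of the two sides. With B3LYP-D3(BJ)/def2-SVP as the reference, M06-2X/6-311+G(d,p)//B3LYP-D3(BJ)/def2-SVP gives a barrier, counted from the separated molecules, that is 6.0 kcal/mol higher, in electronic energy in the gas phase.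

And the second basis set? Here the step has a barrier of 25.8 kcal/mol at M06-2X/def2-TZVP//B3LYP-D3(BJ)/def2-SVP in the gas phase, in electronic energy, above the separated molecules. The whole reaction comes with a -64.0 kcal/mol reaction energy at M06-2X/def2-TZVP//B3LYP-D3(BJ)/def2-SVP in the gas phase, in electronic energy, between the separate, relaxed molecules of the two sides. With B3LYP-D3(BJ)/def2-SVP as the reference, M06-2X/def2-TZVP//B3LYP-D3(BJ)/def2-SVP gives a barrier, counted from the separated molecules, that is 9.4 kcal/mol higher, in electronic energy in the gas phase.

One level remains. What does it give for the same saddle point? The calculation arrives at a barrier of 20.8 kcal/mol at PBE0-D3(BJ)/def2-TZVP//B3LYP-D3(BJ)/def2-SVP in the gas phase, in electronic energy, above the separated molecules. For the whole reaction there stands a -69.6 kcal/mol reaction energy at PBE0-D3(BJ)/def2-TZVP//B3LYP-D3(BJ)/def2-SVP in the gas phase, in electronic energy, between the separate, relaxed molecules of the two sides. With B3LYP-D3(BJ)/def2-SVP as the reference, PBE0-D3(BJ)/def2-TZVP//B3LYP-D3(BJ)/def2-SVP gives a barrier, counted from the separated molecules, that is 4.4 kcal/mol higher, in electronic energy in the gas phase.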